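`CC(C)/[CH:3]=[S+:4]/[O-:9].NC(=O)[CH:2]=[CH2:1]`

When the group on C2 is exchanged from one member to the next, what changes along with the barrier: the reaction energy, a distance at the transition state, or how evenly the new bonds are made?

What do the five members share? Each starts from the same molecule, `CC(C)/[CH:3]=[S+:4]/[O-:9]`. It carries an isopropyl group on C3, a double bond between C3 and S4, a positive charge on S4 and a negative charge on O9. Its partner is an alkene with an unsubstituted methylene end, C1, and a substituted end, C2. The carbamoyl member can stand for the drawing of them all: `CC(C)/[CH:3]=[S+:4]/[O-:9].NC(=O)[CH:2]=[CH2:1]>>CC(C)[C@H:3]1[S:4][O:9][C@H:2](C(N)=O)[CH2:1]1`. Two bonds form, C3-C1 and O9-C2. C3-S4 drops to a single bond, and C1-C2 drops to a single bond. At the transition state of every member, the reacting atoms form a ring of five atoms. The drawn product, `CC(C)[C@@H:3]1[CH2:1][C@@H:2](C(N)=O)[O:9][S:4]1`, has a five-membered ring that runs C3, S4, O9, C2, C1, with the isopropyl group on C3 and the varied group on C2.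

Where does the difference between the members sit? It sits on C2 alone. This is the carbon that bonds to O9, and the varied group stands directly on it. Three members put a carbonyl carbon on C2: the carbamoyl member, `[CH2:1]=[CH:2]C(N)=O`, the methoxycarbonyl member, `[CH2:1]=[CH:2]C(=O)OC`, and the formyl member, `[CH2:1]=[CH:2]C=O`. In these three, the carbonyl carbon bears in turn a nitrogen, the oxygen of a methoxy group and a hydrogen. The trifluoromethyl member, `[CH2:1]=[CH:2]C(F)(F)F`, puts a carbon with three fluorine atoms on C2. The oxazol-2-yl member, `C=Cc1ncco1`, puts there a carbon of a five-membered ring, the one between the ring's nitrogen and its oxygen.

How high is the climb for each of them? Barriers are counted from the separated molecules; unless something else is named they are given in electronic energy, in the gas phase, at ωB97M-V/def2-TZVP//B3LYP-D3(BJ)/def2-SVP. Each member's transition state is the exo one; the endo paths are not compared here. In the calculation, in rising order of the barrier in electronic energy above the separated molecules at ωB97M-V/def2-TZVP//B3LYP-D3(BJ)/def2-SVP in the gas phase: the carbamoyl member, 14.8 kcal/mol; the oxazol-2-yl member, 16.3 kcal/mol, and the methoxycarbonyl member, 16.6 kcal/mol, and the formyl member, 16.9 kcal/mol, about the same; the trifluoromethyl member, 19.5 kcal/mol. Between these values lies a range of 4.7 kcal/mol between the lowest and the highest value of the barrier in electronic energy above the separated molecules at ωB97M-V/def2-TZVP//B3LYP-D3(BJ)/def2-SVP in the gas phase in the series.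

Now the reaction energies. Computed for all five, in rising order of the reaction energy in electronic energy between the separate, relaxed molecules of the two sides at ωB97M-V/def2-TZVP//B3LYP-D3(BJ)/def2-SVP in the gas phase: the carbamoyl member, -38.9 kcal/mol; the trifluoromethyl member, -36.3 kcal/mol; the formyl member, -34.8 kcal/mol, and the oxazol-2-yl member, -34.5 kcal/mol, and the methoxycarbonyl member, -34.3 kcal/mol, about the same. Does the reaction energy go along with the barrier here?

Among the five members, in four of the seven pairs that differ in both, the lower barrier in electronic energy above the separated molecules at ωB97M-V/def2-TZVP//B3LYP-D3(BJ)/def2-SVP in the gas phase goes with the lower reaction energy between the separate, relaxed molecules of the two sides, in the other three with the higher: the two do not go one way together.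

The next quantity belongs to the transition state itself. How far apart do O9 and C2 stand at that point? Across the optimised structures, in rising order of the length of O9-C2 at the transition state: the trifluoromethyl member, 2.18 Å; the carbamoyl member, 2.28 Å, and the methoxycarbonyl member, 2.28 Å, about the same; the formyl member, 2.35 Å; the oxazol-2-yl member, 2.41 Å. Does that distance go along with the barrier?

Among the five members, in four of the six pairs that differ in both, the lower barrier in electronic energy above the separated molecules at ωB97M-V/def2-TZVP//B3LYP-D3(BJ)/def2-SVP in the gas phase goes with the longer O9-C2 distance at the transition state, in the other two with the shorter: the two do not go one way together; in one further pair the barrier differs though that distance does not.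

What of the other new bond, C3-C1? The optimised structures have C3-C1 at 2.08 Å at the transition state of the carbamoyl member and C3-C1 at 2.06 Å at the transition state of the methoxycarbonyl member. Next stand C3-C1 at 2.04 Å at the transition state of the formyl member, C3-C1 at 2.17 Å at the transition state of the trifluoromethyl member and C3-C1 at 2.06 Å at the transition state of the oxazol-2-yl member.

Distances leave open how much of each bond exists at that point, and for this the text turns to bond orders. Here by bond order is meant the Wiberg bond order in the IAO basis, at B3LYP-D3(BJ)/def2-SVP.

How far have the new bonds come at the saddle point? By the calculation, the transition state is early in all five members. On average the two forming bonds stand at 37% of their change in bond order at the transition state of the carbamoyl member, and on average the two forming bonds stand at 38% of their change in bond order at the transition state of the methoxycarbonyl member. On average the two forming bonds stand at 37% of their change in bond order at the transition state of the formyl member. On average the two forming bonds stand at 35% of their change in bond order at the transition state of the trifluoromethyl member, and on average the two forming bonds stand at 35% of their change in bond order at the transition state of the oxazol-2-yl member.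

Which of the two new bonds has come further within a member? C3-C1 is further along than O9-C2 at the transition state of the carbamoyl member, and at the transition state of the methoxycarbonyl member, O9-C2 is less advanced than C3-C1. Likewise, at the transition state of the formyl member, O9-C2 is less advanced than C3-C1, and C3-C1 is further along than O9-C2 at the transition state of the oxazol-2-yl member.

How evenly do the two new bonds change, member by member? Taken over all five, in rising order of the synchronicity at the transition state: the oxazol-2-yl member, 0.65, and the formyl member, 0.68, about the same; the methoxycarbonyl member, 0.74, and the carbamoyl member, 0.76, about the same; the trifluoromethyl member, 0.86.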